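`C[CH:7]=[N+:3]=[N-:6].CC[C:9](C)=[S:2]`

Two bonds have to be made, C7-S2 and N6-C9, and none is drawn as broken outright. The reaction as drawn is `C[CH:7]=[N+:3]=[N-:6].CC[C:9](C)=[S:2]>>CC[C@@:9]1(C)[N:6]=[N:3][C@H:7](C)[S:2]1`. Take the drawing apart atom by atom, and trust nothing that cannot be read from it. In the first reactant C7 carries a methyl group and one hydrogen and is joined by a double bond to N3, which bears a formal positive charge; N6 is the outer nitrogen, with a formal negative charge. In the second reactant C9 carries a methyl group and an ethyl group, and a double bond ties it to S2. On the right of the arrow S2 is bonded to C7 and N6 to C9, which closes a ring of five atoms: C9, N6, N3, C7 and S2. N3 and N6 are neighbours on both sides of the arrow, and in the ring they stand between C7 and C9. C7 keeps its hydrogen and its methyl group, and C9 keeps its methyl and ethyl groups. Both C7-N3 and S2-C9 drop to a single bond, and the formal charges are gone. The step drawn here, read from left to right, is a 1,3-dipolar cycloaddition of a diazo compound to a thiocarbonyl group. The atoms to watch are C7, S2, N6 and C9. Unless something else is named, an energy here is an electronic energy at B3LYP-D3(BJ)/def2-SVP in the gas phase, and a barrier is counted from the complex of the two partners. By bond order is meant the Wiberg bond order in the IAO basis, by charge the IAO charge.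

Begin with C7 and S2, and with N6 and C9, on the way up: how far apart do they stand? 24% into the stretch of the path in which the bonds change, the electronic energy at B3LYP-D3(BJ)/def2-SVP in the gas phase stands at 4.6 kcal/mol above the complex of the two partners; C7-S2 is 2.67 Å long (bond order 0.15), N6-C9 is 2.43 Å long (0.16). Where does the transition state lie? The transition state lies at 39% of the stretch of the path in which the bonds change. How high does it stand? The calculation gives a 6.0 kcal/mol barrier in electronic energy above the complex of the two partners at B3LYP-D3(BJ)/def2-SVP in the gas phase, and beside it stands a 7.4 kcal/mol barrier in electronic energy above the complex of the two partners at ωB97M-V/def2-TZVP//B3LYP-D3(BJ)/def2-SVP in the gas phase. What have the two forming bonds achieved by that point? The two forming bonds have made 29% of their change in bond order at the transition state, on average: by that measure (under 40% early, over 60% late) it is early; where it lies on the way, in per cent of the stretch, is another measure. Is one of C7-S2 and N6-C9 in front there? C7-S2 and N6-C9 are about equally far along at the transition state.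

On the far side of the transition state, what is left of the distance between C7 and S2, and between N6 and C9? 74% into the stretch of the path in which the bonds change, the electronic energy at B3LYP-D3(BJ)/def2-SVP in the gas phase stands at 6.3 kcal/mol below the complex of the two partners; C7-S2 is 2.17 Å long (bond order 0.74), N6-C9 is 1.84 Å long (0.70). The point at 74% of that stretch is not the path's end: its energy stands 20.3 kcal/mol above the minimum at the product end of the path. The calculation finds a -26.6 kcal/mol reaction energy in electronic energy between the minima at the two ends of the path at B3LYP-D3(BJ)/def2-SVP in the gas phase.

Do C7-S2 and N6-C9 change together, or one after the other? Along the path C7-S2 and N6-C9 change together. Along the path the bonds change in one stage. And where exactly does each reach the middle of its change? C7-S2 reaches half of its change at 54% of the stretch of the path in which the bonds change, and N6-C9 reaches half of its change at 57% of that stretch. On the same geometries the more reliable ωB97M-V/def2-TZVP gives this step a reaction energy of -34.3 kcal/mol.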